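`C[C:7](Cl)=[C:1]=O.CC(C)[CH:4]=[O:3]>>CC(C)[C@@H:4]1[C@@:7](C)(Cl)[C:1](=O)[O:3]1`

`CC(C)[C:7](C)=[C:1]=O.CC(C)[CH:4]=[O:3]>>CC(C)[C@@:7]1(C)[C:1](=O)[O:3][C@@H:4]1C(C)C`

Taken from left to right as drawn, the one reaction is a [2+2] cycloaddition of a ketene with a carbonyl compound to a beta-lactone and so is the other.

The single change between the two structures is one substituent: the chloro member carries a chlorine atom where the isopropyl member carries an isopropyl group. On the left-hand side of each reaction stand two separate molecules, a ketene with C7 double-bonded to C1, and an aldehyde with C4 double-bonded to O3. On the right-hand side stands one molecule, a beta-lactone. This molecule holds a four-membered ring. The right-hand side has two bonds that the left-hand side lacks, C7-C4 and C1-O3, and these apply to both members alike. C7-C1 drops to a single bond, and C4-O3 drops to a single bond. No connection between atoms is lost. The ring closes through C7, C1, O3 and C4, so the carbonyl oxygen of the aldehyde is now the ring oxygen. The changed group sits directly on C7, an atom whose bonds change, on both sides of the reaction. On the left-hand side C7 is the doubly bonded end of the ketene; on the right-hand side it is a ring carbon bearing the changed group, a methyl group, C1 and C4. In the chloro member the chlorine atom itself is bound to C7; in the isopropyl member the central carbon of the group is.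

One definition serves both members: right-hand side less left-hand side, taken between the separate, relaxed molecules of the two sides; two reaction energies within 1.0 kcal/mol of each other are too close to call; otherwise the more negative one is named as the lower; the four reaction energies are electronic energies, computed at B3LYP-D3(BJ)/def2-SVP; the structures of reactants and products were optimised once, in the gas phase, and both media use them.

In the gas phase the reaction energy of the chloro member is -38.3 kcal/mol and that of the isopropyl member -35.0 kcal/mol; the difference comes to 3.3 kcal/mol, and the lower value belongs to the chloro member.

Taken in a conductor-like polarizable continuum model of acetonitrile, the reaction energy is -38.7 kcal/mol in the chloro member's case and -35.2 kcal/mol in the isopropyl member's; the difference comes to 3.5 kcal/mol, and the lower value belongs to the chloro member.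

On paper, the isopropyl member's reaction forwards and the chloro member's backwards add up to an exchange, whose energy is the isopropyl member's reaction energy less the chloro member's.

The step from the gas phase to the conductor-like model of acetonitrile changes the reaction energy of the chloro member by -0.4 kcal/mol and that of the isopropyl member by -0.2 kcal/mol; the difference reads +3.3 kcal/mol in the gas phase and +3.5 kcal/mol in the conductor-like model of acetonitrile and so changes by 0.2 kcal/mol.

For 461 pairs from 357 reactions of the class, signs aside, the median is 0.5 kcal/mol for a reaction energy's shift and 0.3 kcal/mol for a difference's change, and 0.8 kcal/mol bounds the change in eight pairs out of ten; of 393 pairs with a lower member in the gas phase, that member is still the lower in the conductor-like model of acetonitrile in 383, the other one in none, and the call is too close in 10; this pair was itself counted.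

On a further pair from this class, the difference in the gas phase is kept as the estimate in the conductor-like model of acetonitrile, with 0.8 kcal/mol either way covering eight cases out of ten; of the 393 ranked pairs the ranking survives in 383; one reaction energy alone shifts by 0.5 kcal/mol in the median, more than the 0.3 kcal/mol of a difference but short of double; the accuracy of the continuum model is not what these counts test.

This pair: a change of 0.2 kcal/mol in the difference, within the 0.8 kcal/mol that covers eight pairs in ten; the ranking is the same both times: the chloro member lies lower in the gas phase and in the conductor-like model of acetonitrile.

How often such an estimate holds was counted on some computed cases of the class; for further cases it may hold less often.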